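`C[C:6](=[CH2:8])/[CH:4]=[CH:9]/Cl.O=C[CH:1]=[CH2:3]`

Chlorine sits on C9 of the diene `C[C:6](=[CH2:8])/[CH:4]=[CH:9]/Cl`, a terminal carbon that also carries one hydrogen, and a methyl group sits on C6, the inner carbon next to the methylene end C8. The dienophile `O=C[CH:1]=[CH2:3]` carries a formyl group on C1, and its other alkene carbon, C3, is a methylene end. The product drawn from these two molecules is `C[C:6]1=[CH:4][C@@H:9](Cl)[CH2:3][C@@H:1](C=O)[CH2:8]1`. As drawn, from left to right, this step is a Diels-Alder reaction. Two bonds are new on the product side. C8-C1 forms between the methylene end of the diene and the carbon that bears the formyl group, and C9-C3 forms between the carbon that bears chlorine and the methylene end of the dienophile. C8-C6 drops to a single bond, C4-C9 drops to a single bond, and C1-C3 drops to a single bond. C6-C4, the single bond between the two inner carbons of the diene, rises to a double bond. The ring of the product has six members, all carbon, with C3 and C8 as its two methylene groups. C9 and C1 are drawn as stereocentres, each with one hydrogen. A reaction energy is the difference between the separate, relaxed molecules of the two sides; the geometries come from B3LYP-D3(BJ)/def2-SVP and stay the same at both levels; all energies are electronic energies in the gas phase. This step's reaction energy reads -45.7 kcal/mol at B3LYP-D3(BJ)/def2-SVP and -38.3 kcal/mol at B3LYP-D3(BJ)/def2-TZVP; the shift is +7.4 kcal/mol. Among the 4,069 steps counted for this class, the shift has its median at +7.6 kcal/mol; +5.0 kcal/mol to +8.9 kcal/mol holds eight of ten; this step, one of those counted, lies inside that span. For a further step of this class, the reaction energy at B3LYP-D3(BJ)/def2-TZVP is estimated as the one at B3LYP-D3(BJ)/def2-SVP plus 7.6 kcal/mol, with a margin of 2.6 kcal/mol, that span's farthest reach from its median; it is the shift's spread that the margin measures: how near either level comes to the true value is another matter. Applied to this step, the rule turns -45.7 kcal/mol into -38.1 kcal/mol (plus 7.6 kcal/mol); at B3LYP-D3(BJ)/def2-TZVP the calculation gives -38.3 kcal/mol; the difference, 0.2 kcal/mol, is inside the margin.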